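In `CCC(=O)C(C)(C)[c:2]1[n:9][s:6][c:4](=O)[o:5]1>>CCC(=O)C(C)(C)[C:2]#[N+:9][S-:6].O=[C:4]=[O:5]`, the bonds to look for are C2-O5 and S6-C4: both break, and no pair of atoms that stood apart in the reactant ends up bonded. The step drawn here, read from left to right, is a loss of carbon dioxide from a 1,3,4-oxathiazol-2-one to a nitrile sulfide. The reactant is one molecule built on a five-membered ring of two carbons, a nitrogen, a sulfur and an oxygen. In that ring, C4 carries a carbonyl oxygen and is bonded to S6 and O5, while C2 is bonded to N9 and O5 and carries the side chain. The side chain starts at a carbon with two methyl groups, and that carbon is bonded to a ketone carbonyl bearing an ethyl group. The product side has two molecules. One is carbon dioxide, made up of C4, O5 and the former carbonyl oxygen, and there C4-O5 rises to a double bond. The other is an open chain of C2, N9 and S6 attached to the side chain. C2 and N9 share a triple bond, and N9 bears a formal plus charge. S6 stands at the end of the chain, bears a formal minus charge and has N9 as its one bonded neighbour. Both levels are run on one set of geometries, from B3LYP-D3(BJ)/def2-SVP; reaction energies are differences between the separate, relaxed molecules of the two sides; the comparison is of electronic energies in the gas phase. This step's reaction energy is 17.7 kcal/mol at M06-2X/def2-TZVP and 22.1 kcal/mol at ωB97M-V/def2-TZVP, a shift of +4.4 kcal/mol. Among the 261 steps counted for this class, the shift has its median at +4.7 kcal/mol; +4.4 kcal/mol to +5.0 kcal/mol holds eight of ten; this step, one of those counted, lies at the lower end of that span. For a further step of this class, its reaction energy at M06-2X/def2-TZVP plus 4.7 kcal/mol stands for the one at ωB97M-V/def2-TZVP, give or take 0.3 kcal/mol, that span's farthest reach from its median; that margin is on the change of level alone. Applied to this step, the rule turns 17.7 kcal/mol into 22.4 kcal/mol (plus 4.7 kcal/mol), where ωB97M-V/def2-TZVP gives 22.1 kcal/mol; 0.3 kcal/mol apart, inside the margin.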